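`CC/[CH:4]=[N+:7](/C)[CH2-:5].FC(F)[C:3]#[CH:6]`

Five atoms make up the ring in which the bonds change: C4, N7 and C5 from one partner, C3 and C6 from the other. The reaction as drawn is `CC/[CH:4]=[N+:7](/C)[CH2-:5].FC(F)[C:3]#[CH:6]>>CC[C@H:4]1[N:7](C)[CH2:5][CH:6]=[C:3]1C(F)F`. The step drawn here, read from left to right, is a 1,3-dipolar cycloaddition of an azomethine ylide to an alkyne. In `[CH2-:5]/[N+:7](C)=[CH:4]\CC`, N7 bears a formal positive charge and a methyl group, and it is joined by a double bond to C4 and by a single bond to C5. C4 carries the ethyl group and one hydrogen. C5 is a methylene end with a formal negative charge. In `[CH:6]#[C:3]C(F)F`, C3 and C6 are joined by a triple bond; C3 carries the difluoromethyl group and C6 carries one hydrogen. Two bonds form, C4-C3 and C5-C6, and each joins an end of the three-atom unit C4, N7, C5 to an end of the triple bond. No bond breaks in the drawing. The product `CC[C@@H:4]1[C:3](C(F)F)=[CH:6][CH2:5][N:7]1C` holds a five-membered ring of one nitrogen and four carbon atoms. C4-N7 drops to a single bond in that drawing, and C3-C6 stands there as a double bond. The formal charges on N7 and C5 are gone from the drawn product, and C4 now holds four different groups: hydrogen, the ethyl group, N7 and C3. For the path, what follows is electronic energy at B3LYP-D3(BJ)/def2-SVP in the gas phase, with each barrier counted from the complex of the two partners, wherever nothing else is named. Throughout, by bond order is meant the Wiberg bond order in the IAO basis. Where does the transition state lie? 17% of the stretch of the path in which the bonds change lies before the transition state. How far have the two forming bonds changed at the transition state? At the transition state the two forming bonds stand, on average, at 14% of their change in bond order; under 40% counts as early and over 60% as late, so it is early; the per cent of the stretch measures something else, the place on the way. How high does the transition state stand? The computed transition state presents a 1.3 kcal/mol barrier above the complex of the two partners, in electronic energy at B3LYP-D3(BJ)/def2-SVP in the gas phase, and beside it stands a 2.0 kcal/mol barrier above the complex of the two partners, in electronic energy at ωB97M-V/def2-TZVP//B3LYP-D3(BJ)/def2-SVP in the gas phase. The path has a single stage. The atoms to look at along the path are C3 with C4 and C5 with C6. 17% of the way along the stretch of the path in which the bonds change, the electronic energy at B3LYP-D3(BJ)/def2-SVP in the gas phase lies 1.3 kcal/mol above the complex of the two partners; C4-C3 measures 2.59 Å (bond order 0.15), C5-C6 measures 2.55 Å (0.20). The same four atoms, C3, C4, C5 and C6, are the ones to look at once more. 73% of the way along that stretch, the energy lies at -36.9 kcal/mol; C4-C3 measures 1.92 Å (bond order 0.76), C5-C6 measures 1.77 Å (0.87). Here, the point at 73% of that stretch is not the path's end: its energy stands 44.8 kcal/mol above the minimum at the product end of the path. The calculation gives a reaction energy that comes to -81.7 kcal/mol between the minima at the two ends of the path, in electronic energy at B3LYP-D3(BJ)/def2-SVP in the gas phase.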